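`CC(=O)[CH:5]=[N+:6]=[N-:7].COC(=O)[C:1]#[C:4]C(F)(F)F`

Two bonds have to be made here, C5-C4 and N7-C1, and as drawn nothing is broken outright. To name the players, partner A is `CC(=O)[CH:5]=[N+:6]=[N-:7]`, which bears C5, N6 and N7, and partner B is `COC(=O)[C:1]#[C:4]C(F)(F)F`, which bears C1 and C4. The drawn structures tell the rest of the bookkeeping. C4-C1 drops to a double bond. C5-N6 drops to a single bond. The product is a five-membered ring holding two carbons from the alkyne, one carbon from the diazo compound and both nitrogens.

What sits on the reacting atoms? C5 carries the acetyl group and a hydrogen. C4 carries the trifluoromethyl group and joins to C5. C1 carries the methyl ester group and joins to N7, the terminal nitrogen. The alkyne has two different ends, and so does its counterpart. Do the two new bonds close at an equal pace? How far along is the ring at the saddle point? Which molecule hands electrons to the other?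

The reacting atoms form a ring of five atoms at the saddle point, and the optimised structure has lengths of 2.14 Å for C5-C4 and 2.38 Å for N7-C1 at the transition state. For comparison, the finished ring shows a C5-C4 distance of 1.49 Å at the product end of the path and an N7-C1 distance of 1.43 Å. A word on definitions: bond orders are Wiberg bond orders in the IAO basis and charges are IAO charges, at B3LYP-D3(BJ)/def2-SVP. By that count, C5-C4 stands at 34% of its change in bond order at the transition state, and N7-C1 stands at 20% of its change in bond order. As for the sequence, along the path N7-C1 lags behind C5-C4, and along the path the bonds change in one stage. On its place between the two ends, this is an early transition state.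

On the question of electron flow, the calculation finds that partner A has given up 0.21 e of charge at the transition state. Within that molecule, the carbon end goes from C5 with a charge of -0.27 e at the reactant end of the path to C5 with a charge of -0.17 e at the transition state.

Now the cost. For what comes next, energies are given in electronic energy at ωB97X-D/def2-TZVP//B3LYP-D3(BJ)/def2-SVP in the gas phase, unless something else is named, and a barrier is counted from the complex of the two partners. Getting to the saddle point takes a 17.9 kcal/mol barrier in electronic energy above the complex of the two partners at ωB97X-D/def2-TZVP//B3LYP-D3(BJ)/def2-SVP in the gas phase. How does this figure depend on the method chosen? Computed again on one fixed geometry, with the saddle point and the minima on both sides kept as optimised at B3LYP-D3(BJ)/def2-SVP, the barrier in electronic energy above the complex of the two partners in the gas phase comes to 15.1 kcal/mol at B3LYP-D3(BJ)/def2-SVP, 16.9 kcal/mol at M06-2X/def2-TZVP, 13.4 kcal/mol at PBE0-D3(BJ)/def2-SVP, 13.9 kcal/mol at PBE0-D3(BJ)/def2-TZVP and 17.9 kcal/mol at ωB97X-D/def2-TZVP. Where does the step end? Closing the ring comes with a -44.5 kcal/mol reaction energy in electronic energy between the minima at the two ends of the path at ωB97X-D/def2-TZVP//B3LYP-D3(BJ)/def2-SVP in the gas phase.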